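`C[C:7](=[O:8])[C:3](C)(C)[CH:9](N)[NH2:2]`

Start with the bonds, and follow the labels with me. O8-H2 forms. H2-N2 breaks. C3-C9 breaks. That is the whole list of bonds made and cut, and you can read it straight off the reactant `C[C:7](=[O:8])[C:3](C)(C)[CH:9](N)[NH2:2]`.

Where do these atoms sit? C7 is the carbonyl carbon and O8 its oxygen. C3 is the neighbouring carbon with two methyl groups, and it holds C9. C9 bears two amino groups, and one of them is N2 with the hydrogen H2. Walk along the chain: O8, C7, C3, C9, N2, H2. How many atoms is that? Six. At the saddle point the reacting atoms form a ring of six atoms, with H2 on its way from N2 to O8.

Now look at what is left when the molecule has come apart. One fragment is `C[C:7]([OH:8])=[C:3](C)C`, in which C7-O8 drops to a single bond and C7-C3 rises to a double bond. The other fragment is `[H]/[N:2]=[CH:9]\N`, in which C9-N2 rises to a double bond. One molecule has turned into two.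

What do you still want to know? How high is the barrier for this step? And how does the number depend on the level at which the energy is evaluated? The saddle point and the minima on both sides of it were optimised once only; every other level is a single point on those structures.

Before any energy, the convention: barriers are counted from the minimum at the reactant end of the path; unless something else is named they are given in electronic energy, in the gas phase, at B3LYP-D3(BJ)/def2-SVP.

Take the geometry's own level to begin with. There the calculation finds a barrier in electronic energy above the minimum at the reactant end of the path at B3LYP-D3(BJ)/def2-SVP in the gas phase that comes to 23.4 kcal/mol. The two ends of the path are separated by a reaction energy in electronic energy between the minima at the two ends of the path at B3LYP-D3(BJ)/def2-SVP in the gas phase that comes to 9.8 kcal/mol.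

Which level comes next? For the second one you get a barrier in electronic energy above the minimum at the reactant end of the path at M06-2X/def2-TZVP//B3LYP-D3(BJ)/def2-SVP in the gas phase that comes to 31.6 kcal/mol. As for the shift, set against B3LYP-D3(BJ)/def2-SVP, M06-2X/def2-TZVP//B3LYP-D3(BJ)/def2-SVP raises the barrier, counted from the minimum at the reactant end of the path, by 8.2 kcal/mol, both in electronic energy in the gas phase. Its energy balance is a reaction energy in electronic energy between the minima at the two ends of the path at M06-2X/def2-TZVP//B3LYP-D3(BJ)/def2-SVP in the gas phase that comes to 13.2 kcal/mol.

And the third level? The same structures yield a barrier in electronic energy above the minimum at the reactant end of the path at ωB97M-V/def2-TZVP//B3LYP-D3(BJ)/def2-SVP in the gas phase that comes to 33.4 kcal/mol. The step as a whole has a reaction energy in electronic energy between the minima at the two ends of the path at ωB97M-V/def2-TZVP//B3LYP-D3(BJ)/def2-SVP in the gas phase that comes to 14.9 kcal/mol. For the shift here, set against B3LYP-D3(BJ)/def2-SVP, ωB97M-V/def2-TZVP//B3LYP-D3(BJ)/def2-SVP raises the barrier, counted from the minimum at the reactant end of the path, by 10.0 kcal/mol, both in electronic energy in the gas phase.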